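`C[Si:8](C)(C)[N:2]1CCC[C:9]1=[O:3]>>C[Si:8](C)(C)[O:3][C:9]1=[N:2]CCC1`

`C[Si:8](C)(C)[N:2]1CC[C@H](C=O)[C:9]1=[O:3]>>C[Si:8](C)(C)[O:3][C:9]1=[N:2]CC[C@@H]1C=O`

Each of the two reactions drawn here, read from left to right, is a 1,3-shift of a silyl group from nitrogen to oxygen.

Common to the hydrogen member and the formyl member are a five-membered lactam ring, built from N2, C9 and three further carbon atoms, and a trimethylsilyl group on the ring nitrogen N2, with Si8 as its silicon atom. C9 is bonded to N2 in the ring and carries the carbonyl oxygen O3, and the atoms N2, C9 and O3 form the chain along which the silyl group travels. In both reactions the Si8-O3 bond forms and the Si8-N2 bond breaks. N2-C9 rises to a double bond, and C9-O3 drops to a single bond. The two reactants differ at the ring carbon bonded to C9: in the hydrogen member this atom is a methylene group, and in the formyl member a formyl group replaces one of its hydrogens. The formyl group therefore sits next to C9, a reacting atom, and the ring carbon that bears it is a stereocentre with the same configuration on both sides of the drawing. Each product is a five-membered cyclic silyl imidate, with N2 doubly bonded to C9 and the trimethylsilyl group on O3.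

Which barrier is the lower is said only for gaps over 1.0 kcal/mol; for either member a barrier is the height above the reactant at its lowest located minimum; the barriers are given in electronic energy, in the gas phase; the geometries come from B3LYP-D3(BJ)/def2-SVP for both levels. At B3LYP-D3(BJ)/def2-SVP one finds a barrier of 27.6 kcal/mol for the hydrogen member and of 29.2 kcal/mol for the formyl member; the gap is 1.6 kcal/mol, and the lower barrier is the hydrogen member's. At ωB97M-V/def2-TZVP the barrier is 24.2 kcal/mol for the hydrogen member and 26.0 kcal/mol for the formyl member; the hydrogen member's is the lower by 1.8 kcal/mol. Set against B3LYP-D3(BJ)/def2-SVP, ωB97M-V/def2-TZVP moves the hydrogen member's barrier by -3.4 kcal/mol and the formyl member's by -3.2 kcal/mol; the gap, the formyl member's barrier less the hydrogen member's, goes from +1.6 kcal/mol to +1.8 kcal/mol: a move of 0.2 kcal/mol. Among 244 counted pairs that 171 reactions of the class form, the median size of a barrier's move is 2.1 kcal/mol, that of a gap's move 0.4 kcal/mol; 0.8 kcal/mol or less is the move of eight gaps in ten; 162 of the pairs have a gap that is called at B3LYP-D3(BJ)/def2-SVP: at ωB97M-V/def2-TZVP the order is kept in 134 of these, turned round in none and too close to call in 28; this pair is among those counted. For a further pair of this class, the gap at B3LYP-D3(BJ)/def2-SVP stands for the gap at ωB97M-V/def2-TZVP, give or take 0.8 kcal/mol in eight cases of ten; against a gap's 0.4 kcal/mol, a barrier's own median move is 2.1 kcal/mol: twice as much or more; these numbers leave aside how near either level comes to the truth. The gap of this pair moves by 0.2 kcal/mol, which lies within the 0.8 kcal/mol that covers eight cases of ten; the hydrogen member has the lower barrier at B3LYP-D3(BJ)/def2-SVP and at ωB97M-V/def2-TZVP alike: the order holds.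

How often such an estimate holds was counted on some computed cases of the class; for further cases it may hold less often.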